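`N#C[C:8]1=[C:5](C#N)[C@@H:7]2[CH2:9][CH2:10][C@H:2]1[CH:1]=[C:11]2C1CC1`

I start with what is drawn. C7 and C2 are the two bridgeheads. C7 has two ring neighbours that matter: C5, which carries a cyano group, and C11, which carries the cyclopropyl group. C2 has C8, which carries the second cyano group, and C1, which carries a hydrogen. C9 and C10 make up the two-carbon bridge between C7 and C2. C5-C8 and C1-C11 are the two ring double bonds as drawn. I write the step down: `N#C[C:8]1=[C:5](C#N)[C@@H:7]2[CH2:9][CH2:10][C@H:2]1[CH:1]=[C:11]2C1CC1>>N#C[c:8]1[c:5](C#N)[cH:7][c:11](C2CC2)[cH:1][cH:2]1.[CH2:9]=[CH2:10]`. As drawn, from left to right, this step is a retro-Diels-Alder loss of an alkene from a bicyclooctadiene to an arene. Two bonds must break: C7-C9 and C2-C10. C9 and C10 leave as ethylene. That much I can read off.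

Now the expectations from these structures. The forecaster reasoned that the product side should lie much lower in energy. It concluded that the transition state should therefore come early. The forecaster thought the two breaking bonds would need a moderate stretch before the electrons could reorganize. The forecaster judged that a step forming an arene should be quite accessible, and it guessed a figure for the barrier. The substitution should also make the two bridgeheads differ. The forecaster mistakenly reasoned that partial radical character at C7 would spread into C5 and C11, when it would spread to C8 and C1, the far ends of the two allyl units. On that premise it argued that the cyclopropyl group should stabilise such character, though a group on the middle carbon C11 probably does little for a radical at C7. On the same premise it reasoned that C2 should have a single such substituted neighbour in C8. The forecaster concluded that C7-C9 would lengthen first and that C2-C10 would trail it, all in one concerted event with no intermediate.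

Now I walk the path. The level is B3LYP-D3(BJ)/def2-SVP in the gas phase and the energies are given in electronic energy, unless something else is named; a barrier is counted from the minimum at the reactant end of the path. By bond order is meant the Wiberg bond order in the IAO basis, by charge the IAO charge.

I watch C7-C9 and C2-C10 on the climb. 27% into the stretch of the path in which the bonds change, the electronic energy at B3LYP-D3(BJ)/def2-SVP in the gas phase stands at 25.0 kcal/mol above the minimum at the reactant end of the path; C7-C9 is 1.90 Å long (bond order 0.72), C2-C10 is 1.95 Å long (0.70).

Where does the transition state lie? The transition state comes at 46% of the stretch of the path in which the bonds change. The blind forecast that the transition state would be early does not hold: the two breaking bonds have made 52% of their change in bond order at the transition state, on average: by that measure (under 40% early, over 60% late) it is central; where it lies on the way, in per cent of the stretch, is another measure.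

How high is the saddle point? The calculation gives a barrier of 36.9 kcal/mol in electronic energy above the minimum at the reactant end of the path at ωB97M-V/def2-TZVP//B3LYP-D3(BJ)/def2-SVP in the gas phase. Beside it stands a barrier of 30.9 kcal/mol in electronic energy above the minimum at the reactant end of the path at B3LYP-D3(BJ)/def2-SVP in the gas phase. The blind forecast of 32.0 kcal/mol for the barrier in electronic energy above the minimum at the reactant end of the path at B3LYP-D3(BJ)/def2-SVP in the gas phase was 1.1 kcal/mol too high, which counts as a hit.

Do C7-C9 and C2-C10 change one after the other? The blind forecast that C7-C9 would change before C2-C10 along the path does not hold: along the path C2-C10 and C7-C9 change together. At the saddle point, C2-C10 and C7-C9 are about equally far along at the transition state.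

How many stages does the path have? The blind forecast that the path would run in one stage holds: the path has a single stage.

Then I check C7-C9 and C2-C10 once more. 96% into the stretch of the path in which the bonds change, the electronic energy at B3LYP-D3(BJ)/def2-SVP in the gas phase stands at 13.0 kcal/mol above the minimum at the reactant end of the path; C7-C9 is 2.59 Å long (bond order 0.06), C2-C10 is 2.61 Å long (0.06). The point at 96% of that stretch is not the path's end: its energy stands 13.9 kcal/mol above the minimum at the product end of the path. The calculation finds a reaction energy of -0.9 kcal/mol in electronic energy between the minima at the two ends of the path at B3LYP-D3(BJ)/def2-SVP in the gas phase. At this level and between these minima, the product side lies higher than the forecaster expected. B3LYP-D3(BJ)/def2-SVP puts this step's reaction energy too low: on the same geometries ωB97M-V/def2-TZVP gives +2.7 kcal/mol. Whether the step is uphill or downhill therefore depends on the level.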